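`C[c:9]1[n:5][n:1](-c2ccc(Cl)cc2)[c:8](=O)[o:2]1>>C[C:9]#[N+:5][N-:1]c1ccc(Cl)cc1.O=[C:8]=[O:2]`

`COC(=O)c1ccc(-[n:1]2[n:5][c:9](C)[o:2][c:8]2=O)cc1>>COC(=O)c1ccc([N-:1][N+:5]#[C:9]C)cc1.O=[C:8]=[O:2]`

The two reactions shown share their class: either one, taken from left to right as drawn, is a loss of carbon dioxide from a 1,3,4-oxadiazol-2(3H)-one to a nitrile imine.

The single change between the two structures is the group on N1: 4-chlorophenyl in the 4-chlorophenyl member, 4-(methoxycarbonyl)phenyl in the 4-(methoxycarbonyl)phenyl member. The left-hand side of each reaction is one neutral molecule, built on a five-membered ring of two nitrogens, two carbons and one oxygen. In that ring N1 is bonded to N5 and C8, N5 to C9, C9 to O2, and O2 to C8; C9 bears a methyl group and C8 a carbonyl oxygen. The right-hand side of each reaction is two molecules: carbon dioxide and an open-chain nitrile imine. The bonds C9-O2 and N1-C8 are gone on the right-hand side, and the ring is gone with them. C8-O2, a single bond on the left-hand side, is a double bond in carbon dioxide. C9-N5, drawn double in the ring, is a triple bond in the nitrile imine, where N5 carries a formal positive charge and N1 a formal negative charge. On each side the changed group stands directly on N1, one of the atoms whose bonds change, and is attached there through a carbon of its benzene ring. The chlorine of the 4-chlorophenyl member and the methoxycarbonyl unit of the 4-(methoxycarbonyl)phenyl member stand para to N1 on that benzene ring, further off from the atoms whose bonds change.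

Lower means further towards the negative; at 1.0 kcal/mol or less apart, two reaction energies are too close to call; the four reaction energies are electronic energies, computed for the gas phase; right-hand side less left-hand side, taken between the separate, relaxed molecules of the two sides: that is either member's reaction energy; at neither level is a structure relaxed again: reactants and products stand as optimised at B3LYP-D3(BJ)/def2-SVP. At M06-2X/def2-TZVP, 46.0 kcal/mol is computed as the reaction energy of the 4-chlorophenyl member, 44.8 kcal/mol as that of the 4-(methoxycarbonyl)phenyl member, so that the 4-(methoxycarbonyl)phenyl member lies 1.2 kcal/mol lower. The 4-chlorophenyl member has a reaction energy of 48.9 kcal/mol at ωB97M-V/def2-TZVP, the 4-(methoxycarbonyl)phenyl member one of 48.0 kcal/mol: a difference of 0.9 kcal/mol, too close to call. On paper, the 4-(methoxycarbonyl)phenyl member's reaction forwards and the 4-chlorophenyl member's backwards add up to an exchange, whose energy is the 4-(methoxycarbonyl)phenyl member's reaction energy less the 4-chlorophenyl member's. On going from M06-2X/def2-TZVP to ωB97M-V/def2-TZVP the reaction energy of the 4-chlorophenyl member shifts by +2.9 kcal/mol, the one of the 4-(methoxycarbonyl)phenyl member by +3.2 kcal/mol; the difference was -1.2 kcal/mol and becomes -0.9 kcal/mol: a change of 0.3 kcal/mol. In this class, where 86 pairs of 41 reactions are counted, a pair's difference changes by a median of 0.2 kcal/mol, against 2.9 kcal/mol for a reaction energy alone, both as sizes; in eight pairs out of ten the change is 0.9 kcal/mol or less; a lower member is named at M06-2X/def2-TZVP in 59 pairs; at ωB97M-V/def2-TZVP that member stays lower in 55, gives way in none, and the call is too close in 4; this pair is part of that count. Given a further pair from this class, take the difference as it stands at M06-2X/def2-TZVP and use that value at ωB97M-V/def2-TZVP: eight pairs out of ten stay within 0.9 kcal/mol; the lower member stays the lower in 55 of 59 pairs that can be ranked; the 0.2 kcal/mol of a difference compares with 2.9 kcal/mol for a reaction energy on its own: at least double; the 0.9 kcal/mol reflects how the differences scatter, not how accurate either level is. In this pair the difference changes by 0.3 kcal/mol, within the rule's 0.9 kcal/mol; the ranking that can be given at M06-2X/def2-TZVP, with the 4-(methoxycarbonyl)phenyl member lower, is too close to call at ωB97M-V/def2-TZVP.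

How often such an estimate holds was counted on some computed cases of the class; for further cases it may hold less often.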